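Let us put the drawn structures on the board: `c1([C@@H]2CNCCC2)nn(nc1)C[CH:7]=[CH2:9].C1(CCCCC1)[C:4]#[N+:2][O-:6]>>C1([C:4]2[CH2:9][C@H:7]([O:6][N:2]=2)Cn2ncc([C@H]3CCCNC3)n2)CCCCC1`. On the left stands the substrate, a triazole ring that carries an allyl chain on one ring nitrogen and a six-membered amine ring on a ring carbon. Its alkene is C7=C9, with C9 as the methylene end and C7 bearing the chain toward the triazole. Beside it we draw the cyclohexyl nitrile oxide, where C4 bears the cyclohexyl group, N2 carries the formal plus charge and O6 the formal minus charge. On the right, C9-C4 and C7-O6 are new bonds. As drawn, C9-C7 becomes single. C4-N2 is a triple bond on the left and a double bond on the right. The product holds a new five-membered ring.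

The reaction is a cycloaddition of a nitrile oxide to a terminal alkene.

Before any numbers, we hear a forecast. The forecaster was given the drawings, the bonds that change, the method and what was asked, and no number. The forecaster reasoned that the alkene would be unactivated. It thought that the triazole behind its methylene spacer would exert only a mild inductive pull. It expected a barrier close to that of a simple alkyl alkene with an alkyl nitrile oxide. The forecaster reasoned that the partners would give up some of their mutual attraction on lining up for reaction, and it thought that this loss would add to the barrier. It judged that bending the nitrile oxide away from linearity would carry much of the cost.

The forecaster reasoned that C9-C4 would be the shorter forming bond because the carbon terminus of the dipole would have the larger frontier orbital coefficient and C9 would be unhindered. It expected C7-O6 to stay longer. The forecaster thought that the substituent on C7 would stretch that bond slightly further.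

Now we turn to the calculation.

A neural network potential named OrbMol v2 gave both energies and geometries. The potential approximates ωB97M-V with def2-TZVPD. A small network trained on similar steps at the potential's target DFT level corrected geometries and energies alike.

Counting starts at the two partners' complex, with gas-phase electronic energy.

What is the barrier? We find an activation barrier of 16.6 kcal/mol. Just one starting arrangement and conformer of the partners was followed.

The blind forecast of 15.0 kcal/mol for the barrier came out 1.6 kcal/mol too low.

For the whole step we have a -43.4 kcal/mol reaction energy, between the minima at either end.

Next we look at the bonds themselves. Bond orders (Wiberg) and charges stem from GFN2-xTB.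

In the alkene unit we have C9-C7 with a bond order of 1.69 in the transition state. On the nitrile oxide side we write down C4-N2 with a bond order of 2.11 and N2-O6 with a bond order of 1.36.

What about the two new bonds? In the product, the calculation yields a C9-C4 separation of 1.51 Å at the product end of the path and a C7-O6 distance of 1.44 Å in the path's last minimum.

Now we go to the saddle point and take the carbon-carbon bond. There we have C9-C4 with a bond order of 0.27 at the transition state and a C9-C4 distance of 2.15 Å at the saddle.

The forecast of 2.24 Å for C9-C4 turned out 0.09 Å too long.

The carbon-oxygen bond remains, and the optimised structure has C7-O6 with a bond order of 0.20 and a C7-O6 distance of 2.28 Å in the transition state.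

The forecast of 2.42 Å for C7-O6 lay 0.14 Å too long.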